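On seeing `[H]/[N:9]=[C:5]1/CO[C@H:3](C)[O:2]1` beside `C[C@H:3]1OC[C:5](=[O:2])[NH:9]1`, the forecaster thought of a carbon atom that moves from oxygen to nitrogen across one atom. The drawings allow that much to be checked by eye. In the reactant C3 sits in a five-membered ring between two oxygen atoms, and O2 joins it to C5, which bears the exocyclic imine nitrogen N9. In the product N9 is in the ring and O2 stands outside it as a carbonyl oxygen. C3-O2 breaks, and C3-N9 forms.

What would have to be known to name a barrier? The forecaster reasoned that a migration through a ring of four reacting atoms should be costly. It argued that the second ring oxygen on C3 could feed its lone pair into the breaking bond, so that displacement at this carbon should be easier than at a plain alkyl carbon. The forecaster judged the imine nitrogen to be a good nucleophile, and it pictured that nitrogen as already near C3. The forecaster expected these features to soften the cost, and a barrier was guessed on that footing.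

What about the geometry? The forecaster pictured C3 bridging O2 and N9, with both changing bonds expected to be stretched at once. The forecaster thought that the stability of the amide would pull the saddle point toward the reactant side, but it concluded that the four-atom arrangement would balance this, so that the transition state would be central.

Now to the calculation, one question at a time. Is the stationary point a proper saddle point at all? The optimised structure has a single imaginary frequency of 110i cm-1, and its reacting atoms form a ring of four atoms.

How far has the old bond opened? It starts from a C3-O2 distance of 1.44 Å at the reactant end of the path. The saddle point shows a C3-O2 distance of 3.19 Å at the transition state. On this breaking bond, the forecast of 1.92 Å for C3-O2 is 1.27 Å shorter than the calculated value.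

How near has the nitrogen come? The bond ends as a C3-N9 distance of 1.45 Å at the product end of the path. At the top of the path the calculation finds a C3-N9 distance of 2.95 Å at the transition state. The forecast of 2.05 Å for C3-N9 is 0.90 Å shorter than the calculated value.

Distances alone leave open how much bonding remains, and a convention is needed for that: by bond order is meant the Wiberg bond order in the IAO basis, by charge the IAO charge. The two contacts to C3 carry a C3-O2 bond order of 0.07 at the transition state and a C3-N9 bond order of 0.09. Across the carbon between them stand a C5-O2 bond order of 1.51 and a C5-N9 bond order of 1.49.

Where does the charge go? For O2 the computed values are -0.36 e on O2 at the reactant end of the path and -0.57 e on O2 at the transition state. For N9 they are -0.48 e on N9 at the reactant end of the path and -0.65 e on N9 at the transition state. The migrating carbon has 0.29 e on C3 at the reactant end of the path and 0.28 e on C3 at the transition state.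

Which motion carries the molecule over the top? Of the stretching of the two forming and breaking bonds in the imaginary mode, C3-O2 makes up 84%, and of the stretching of the two forming and breaking bonds in the imaginary mode, C3-N9 makes up 16%.

What does all this cost? A convention comes before any energy: energies are given in electronic energy at B3LYP-D3(BJ)/def2-SVP in the gas phase, unless something else is named, and a barrier is counted from the minimum at the reactant end of the path. The two ends of the path are separated by a reaction energy of -14.7 kcal/mol in electronic energy between the minima at the two ends of the path at B3LYP-D3(BJ)/def2-SVP in the gas phase. The climb comes out as a 57.3 kcal/mol barrier in electronic energy above the minimum at the reactant end of the path at B3LYP-D3(BJ)/def2-SVP in the gas phase. As to its height, the blind forecast of 37.0 kcal/mol for the barrier in electronic energy above the minimum at the reactant end of the path at B3LYP-D3(BJ)/def2-SVP in the gas phase lies 20.3 kcal/mol under the calculated value.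

There remains the place of the saddle point along the path, which has to be read bond by bond. C3-O2 has made 94% of its change in bond order at the transition state. C3-N9 has made 8% of its change in bond order. At the transition state, C3-N9 is less advanced than C3-O2. On average the two forming and breaking bonds stand at 51% of their change in bond order at the transition state. Regarding the position, the blind forecast that the transition state would be central holds: the saddle point is central.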